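Let us put both molecules on the board and read what sits where. The first is `C[CH:5](N)[NH2:1]`. Its carbon C5 carries a methyl group, an unlabelled amino group, the hydrogen H5 and the nitrogen N1, and N1 in turn carries H1. The second is `[H]/[N:2]=[N:8]\N`. It has a double bond between N2 and N8; N2 bears only a hydrogen, while N8 bears an amino group. The products are `[H]/[N:1]=[C:5](\C)N` and `N[NH:8][NH2:2]`. So two hydrogens cross over. C5-H5 breaks and N8-H5 forms. N1-H1 breaks and N2-H1 forms. C5-N1 rises to a double bond, and N8-N2 drops to a single bond. We count the reacting atoms C5, H5, N8, N2, H1 and N1, and they make a ring of six atoms in the transition state.

What would we guess from the drawing alone? The forecaster pictured both hydrogens moving within that ring through a single transition state, so it expected one continuous stage. The forecaster reasoned that the bond from carbon to hydrogen is stronger and stiffer than the one from nitrogen to hydrogen, so that C5-H5 should lengthen before N8-H5 could gather; that premise is mistaken, since the bond from nitrogen to hydrogen is the stiffer of the two and need not be the weaker. The forecaster judged the bonds lost and gained to be of like strength, so the transition state should sit near the middle of the path. For the height, the forecaster assumed the usual cost of a double hydrogen transfer that has a strong bond from carbon to hydrogen to break.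

Now we walk the path, and we need two conventions. On energies, barriers are counted from the complex of the two partners; unless something else is named they are given in electronic energy, in the gas phase, at B3LYP-D3(BJ)/def2-SVP. On bonds, by bond order is meant the Wiberg bond order in the IAO basis.

We start at the reactant end and look at where the two hydrogens stand relative to their old and new partners: at 1% of the stretch of the path in which the bonds change the electronic energy at B3LYP-D3(BJ)/def2-SVP in the gas phase is 17.7 kcal/mol above the complex of the two partners, with N8-H5 at 1.72 Å (bond order 0.09), N2-H1 at 2.05 Å (0.04), C5-H5 at 1.10 Å (0.84), N1-H1 at 1.02 Å (0.89).

Next we ask where the top lies and how high it is. In the calculation the transition state comes at 51% of the stretch of the path in which the bonds change. On the position, the blind forecast that the transition state would be central holds: judged by how far the bond changes have come, the transition state is central. At the top the calculation gives a barrier of 40.4 kcal/mol in electronic energy above the complex of the two partners at B3LYP-D3(BJ)/def2-SVP in the gas phase. Right beside it we write the single-point value, a barrier of 49.7 kcal/mol in electronic energy above the complex of the two partners at ωB97M-V/def2-TZVP//B3LYP-D3(BJ)/def2-SVP in the gas phase. On the height, the blind forecast of 27.0 kcal/mol for the barrier in electronic energy above the complex of the two partners at B3LYP-D3(BJ)/def2-SVP in the gas phase came out 13.4 kcal/mol too low.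

Do the two hydrogens travel at the same pace? For H5 on the acceptor side, N8-H5 is half changed at 45% of the stretch of the path in which the bonds change. For H1 on the acceptor side, N2-H1 is half changed at 62% of that stretch. The calculation finds that along the path N2-H1 lags behind N8-H5. For the two bonds of H1, along the path N2-H1 and N1-H1 change together. On the two bonds of H5, the blind forecast that C5-H5 would change before N8-H5 along the path stays open: the calculation does not settle it. On the shape of the path, the forecast that the path would run in one stage holds: the path runs in one stage.

Last we go to the product end and look again at the same four bonds, now with both hydrogens on the side of the three nitrogens: at 98% of the stretch of the path in which the bonds change the electronic energy at B3LYP-D3(BJ)/def2-SVP in the gas phase is 9.9 kcal/mol above the complex of the two partners, with N8-H5 at 1.01 Å (bond order 0.89), N2-H1 at 1.05 Å (0.81), C5-H5 at 1.99 Å (0.03), N1-H1 at 1.72 Å (0.12).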